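In `c1ccc([C:9]2=[N:5][C@H:6](c3cccnc3)[CH2:2]2)cc1>>c1ccc([C:9](/[N:5]=[CH:6]\c2cccnc2)=[CH2:2])cc1`, C2-C6 breaks, and no bond forms between atoms that are unjoined in the reactant. The reactant is a ring of the atoms C2, C9, N5 and C6 with a double bond in it, and it carries a phenyl group and a pyridyl group. In that ring, C9 bears the phenyl group and a double bond to N5; N5 bears no substituent and has a single bond to C6; C6 bears a hydrogen and the pyridyl group and is a stereocentre as drawn; C2 is a methylene carbon joined to C9. The product is an open chain running through C2, C9, N5 and C6 and holding two double bonds. In it, C2-C9 rises to a double bond, N5-C6 rises to a double bond, and C9-N5 drops to a single bond. C2 is now a terminal methylene end. C6 now bears a hydrogen, the pyridyl group and a double bond to N5, and its stereocentre is gone; that new double bond is drawn in the (Z) form.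

The numbers of 46 reactions of our own computing, each, as drawn, a four-electron ring opening of a 1-azetine, stand together on a card (a summary in numbers, counted over reactions of one class) of this reaction's class; all of them start from a 1-azetine with a methoxy or phenyl group at position 2 and a group at position 4, or a 4-methyl-1-azetine with a second group at position 4; where a reaction has more than one path, the card counts the one that forms the new carbon-nitrogen double bond in the (Z) form. The level is ωB97M-V/def2-TZVP//B3LYP-D3(BJ)/def2-SVP in the gas phase, the energies are electronic, and a barrier counts from the minimum at the reactant end of the path. The card's barriers have a median of 37.6 kcal/mol; eight of ten lie between 35.7 kcal/mol and 41.6 kcal/mol. Estimating each member by the median of all the others gives a mean absolute error of 1.8 kcal/mol, and 65% of the members come out within two kcal/mol. Made without this reaction, the estimate is 37.6 kcal/mol. The calculation on this reaction itself puts the barrier at 39.8 kcal/mol. This barrier lies inside the span in which eight of ten of the card's barriers lie. At 2.2 kcal/mol too low, the estimate's miss is about as large as the card's mean error of 1.8 kcal/mol. At the saddle point, C2-C6 spans 2.15 Å to 2.19 Å over the card's middle eight tenths, is estimated at 2.17 Å and calculated at 2.17 Å.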